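The bonds to be made and broken are named by the atom labels of the reaction `C[O:2][C:4](=O)[CH:7](O)[OH:8]>>C[O:2][C@@H:7](O)[C:4](=O)[OH:8]`. The steps of one class all share one pattern of changing bonds between the same elements; in this step two carbon-oxygen bonds form and two carbon-oxygen bonds break; the members are steps that start from one molecule, taken from two public data sets and computed anew. The sorting looks at the changing bonds and at which of them share an atom, at nothing beyond in the molecule; the members hold up to 9 non-hydrogen atoms. The reactant, `C[O:2][C:4](=O)[CH:7](O)[OH:8]`, is a methyl ester and a geminal diol in one molecule, with no formal charge on any atom. Its two reacting carbons, C4 and C7, are bonded to each other. C4 is the carbonyl carbon of the ester: it bears a doubly bonded oxygen and O2, the oxygen that links it to the methyl group. C7 bears one hydrogen and two hydroxyl groups, and O8 is the oxygen of one of these. The two reacting oxygens thus start on neighbouring carbons, each bonded to one of them. At the ester end, C4-O2 breaks and C7-O2 forms; at the diol end, C7-O8 breaks and C4-O8 forms, all in the same step. At the saddle point the reacting atoms C4, O2, C7 and O8 form a ring of four atoms. The product, `C[O:2][C@@H:7](O)[C:4](=O)[OH:8]`, is an isomer of the reactant with a carboxylic acid group at C4, whose hydroxyl oxygen is O8. Its C7 now bears a methoxy group through O2 beside one hydroxyl group and is a stereocentre, drawn with a defined configuration. In this class one molecule passes through the saddle point; level, geometries and harmonic frequencies: B3LYP-D3(BJ)/def2-SVP; an ideal gas, 298.15 K, 1 atm; barriers count from the minimum at the reactant end of the path. A free energy of activation holds more than the electronic barrier: the changes in zero-point energy and thermal enthalpy, and the entropy change times minus the temperature. For this step the calculation gives 72.8 kcal/mol in electronic energy and 71.0 kcal/mol in free energy: its correction is -1.8 kcal/mol. Over 127 counted steps of the class: a median correction of -3.5 kcal/mol, -4.9 kcal/mol to -2.6 kcal/mol for four in five; this step's correction lies over that range. Taking 3.5 kcal/mol off the electronic barrier of each of these steps gave the one in free energy to within 1.4 kcal/mol in at least four cases in five: the margin to keep. 72.8 kcal/mol less 3.5 kcal/mol leaves 69.3 kcal/mol; computed: 71.0 kcal/mol; the gap, 1.7 kcal/mol, lies outside the margin.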